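I read the drawing first: `N#C[C:7]1=[C:4](c2ccc(F)cc2)[O:5][C:2](=[O:9])[C:3]1=[O:10]>>N#C[C:7]([C:4](c1ccc(F)cc1)=[O:5])=[C:3]=[O:10].[C-:2]#[O+:9]`. The left side holds a five-membered ring. C2 carries O9 and sits between O5 and C3. C3 carries O10. C7 carries the cyano group. C4 carries the fluorophenyl group and O5. Two bonds break: O5-C2 and C2-C3. C2 and O9 leave as carbon monoxide. I commit to the rest of the drawing too. C3-C7 rises to a double bond, O5-C4 rises to a double bond, C2-O9 rises to a triple bond, and C7-C4 drops to a single bond.

As drawn, from left to right, this step is a loss of carbon monoxide from a furan-2,3-dione to an alpha-oxoketene.

What did the structures promise to someone with no numbers? The forecaster reasoned that the very strong triple bond of carbon monoxide would help the product side. The forecaster argued that the opened product would give up the cyclic conjugation and trade an ester and a ketone for a less stabilized ketene. It concluded that the electronic reaction energy would lie on the uphill side. The forecaster expected a barrier that heating could reach. It reasoned that the cyano group would ease the climb by stabilizing the ketene character developing at C3 and C7.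

Now I need energies. Here the level is ωB97M-V/def2-TZVP//B3LYP-D3(BJ)/def2-SVP in the gas phase, energies are told in electronic energy and a barrier is measured from the reactant at its lowest located minimum, save where something else is named.

I begin with the bare saddle point. The calculation gives a 29.3 kcal/mol barrier in electronic energy above the reactant at its lowest located minimum at ωB97M-V/def2-TZVP//B3LYP-D3(BJ)/def2-SVP in the gas phase. The blind forecast of 32.0 kcal/mol for the barrier in electronic energy above the reactant at its lowest located minimum at ωB97M-V/def2-TZVP//B3LYP-D3(BJ)/def2-SVP in the gas phase turned out 2.7 kcal/mol too high.

I go one kind of energy at a time. With the vibrational ground state included, I get a 26.4 kcal/mol barrier in electronic energy with zero-point energy above the reactant at its lowest located minimum at ωB97M-V/def2-TZVP//B3LYP-D3(BJ)/def2-SVP in the gas phase. Thermal terms are next, and I write down a 27.2 kcal/mol barrier in enthalpy above the reactant at its lowest located minimum at ωB97M-V/def2-TZVP//B3LYP-D3(BJ)/def2-SVP in the gas phase.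

The free energy of activation is the difference in free energy between the transition state and the reactant, at a stated temperature and standard state. The harmonic treatment yields a 24.9 kcal/mol barrier in free energy (harmonic, 1 atm) above the reactant at its lowest located minimum at ωB97M-V/def2-TZVP//B3LYP-D3(BJ)/def2-SVP in the gas phase. I change the treatment of the soft vibrations and have a 25.4 kcal/mol barrier in free energy (low modes after Grimme, 1 atm) above the reactant at its lowest located minimum at ωB97M-V/def2-TZVP//B3LYP-D3(BJ)/def2-SVP in the gas phase.

The standard state is the last setting. Changing it on the harmonic number, I note a 24.9 kcal/mol barrier in free energy (harmonic, 1 M) above the reactant at its lowest located minimum at ωB97M-V/def2-TZVP//B3LYP-D3(BJ)/def2-SVP in the gas phase. The same change on the other treatment brings a 25.4 kcal/mol barrier in free energy (low modes after Grimme, 1 M) above the reactant at its lowest located minimum at ωB97M-V/def2-TZVP//B3LYP-D3(BJ)/def2-SVP in the gas phase.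

From where do I count? The minimum at the reactant end of the path is a starting point of its own. Counting from there, I get a 29.3 kcal/mol barrier in electronic energy above the minimum at the reactant end of the path at ωB97M-V/def2-TZVP//B3LYP-D3(BJ)/def2-SVP in the gas phase.

Where does the step lead? The path ends with a reaction energy of 15.1 kcal/mol in electronic energy between the minima at the two ends of the path at ωB97M-V/def2-TZVP//B3LYP-D3(BJ)/def2-SVP in the gas phase. The geometry method has a reaction energy of 23.7 kcal/mol in electronic energy between the minima at the two ends of the path at B3LYP-D3(BJ)/def2-SVP in the gas phase. I take a reaction energy of 17.3 kcal/mol in electronic energy between the separate, relaxed molecules of the two sides at ωB97M-V/def2-TZVP//B3LYP-D3(BJ)/def2-SVP in the gas phase. The blind forecast of 8.0 kcal/mol for the reaction energy in electronic energy between the separate, relaxed molecules of the two sides at ωB97M-V/def2-TZVP//B3LYP-D3(BJ)/def2-SVP in the gas phase turned out 9.3 kcal/mol too low.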